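`[CH2:5]=[O+:3][O-:6].C1CC([CH:7]=[CH2:2])C1`

A cyclobutyl group sits on C7 of the alkene, next to the methylene end C2, and C5 of the carbonyl oxide carries two hydrogens: `[CH2:5]=[O+:3][O-:6].C1CC([CH:7]=[CH2:2])C1>>C1CC([C@H:7]2[CH2:5][O:3][O:6][CH2:2]2)C1`.

As drawn, from left to right, this step is a 1,3-dipolar cycloaddition of a carbonyl oxide to an alkene.

Which molecules stand on each side? On the left are the carbonyl oxide `[CH2:5]=[O+:3][O-:6]`, with a formal positive charge on its middle atom O3 and a formal negative charge on its end atom O6, and the alkene `C=CC1CCC1`, a vinyl group on a four-membered carbon ring. On the right stands one uncharged molecule, `C1CC(C2COOC2)C1`, a saturated five-membered ring of three carbons and two oxygens, with the cyclobutyl group on one of those carbons.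

Which bonds change? Two bonds form: C5-C7 joins the carbon of the carbonyl oxide to the substituted alkene carbon, and O6-C2 joins the end oxygen to the methylene end. C5-O3 drops to a single bond, and C7-C2 drops to a single bond.

What do the new ring's carbons carry? C7 bears one hydrogen, and C5 and C2 are the methylene groups on either side of it.

The comparison is of electronic energies in the gas phase; both levels are run on one set of geometries, from B3LYP-D3(BJ)/def2-SVP; each reaction energy is taken between the separate, relaxed molecules of the two sides.

This step's reaction energy reads -62.5 kcal/mol at B3LYP/def2-SVP and -67.3 kcal/mol at B3LYP-D3(BJ)/def2-SVP; the shift is -4.8 kcal/mol.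

Within the class, over 241 counted steps, the shift has a median of -5.2 kcal/mol, eight of ten from -6.5 kcal/mol to -4.5 kcal/mol; this step is among those counted and lies inside that span.

For a further step of this class, take 5.2 kcal/mol off its reaction energy at B3LYP/def2-SVP to estimate the one at B3LYP-D3(BJ)/def2-SVP, with a margin of 1.3 kcal/mol (how far the span above reaches from its median); that margin is on the change of level alone.

On this step: -62.5 kcal/mol less 5.2 kcal/mol gives -67.7 kcal/mol, where B3LYP-D3(BJ)/def2-SVP gives -67.3 kcal/mol, 0.4 kcal/mol away, inside the margin.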